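`C/[CH:4]=[C:9](C)/[C:3](N)=[N:1]/N`

C4-N1 is the bond to be made in `C/[CH:4]=[C:9](C)/[C:3](N)=[N:1]/N>>C[C@@H:4]1[N:1](N)[C:3](N)=[C:9]1C`, and no bond has to be broken outright. The steps of its class are taken from two public data sets and computed anew: those in which the same pattern of bonds between the same elements forms, breaks and changes in order. What is the reactant? Read it along its chain. C4 carries a methyl group and one hydrogen, and it stands in a double bond to C9. C9 carries a second methyl group and is joined by a single bond to C3. C3 carries an amino group and stands in a double bond to N1, and N1 carries an amino group of its own. You therefore have an open chain with four reacting atoms in a row, C4, C9, C3 and N1, and two double bonds on either side of a single bond. Which atoms have to meet? The two ends of that row, C4 and N1, and C4-N1 forms between them. What becomes of the three bonds that lie along the row? C9-C4 drops to a single bond. C3-N1 drops to a single bond. C3-C9 rises to a double bond. Does any atom leave or any hydrogen shift? No: reactant and product are isomers, and each methyl and amino group stays on the atom that carried it. At the saddle point the reacting atoms form a ring of four atoms. And what is new in the product, `C[C:9]1=[C:3](N)[N:1](N)[C@H:4]1C`? It has a four-membered ring with its one double bond inside, between C3 and C9. C3 bears its amino group and C9 its methyl group on that double bond, N1 bears three single bonds, one of them to its amino group, and C4 is now a stereocentre with its methyl group and hydrogen.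

Geometries from B3LYP-D3(BJ)/def2-SVP; on them electronic energies in the gas phase, barriers from the minimum at the reactant end of the path. This step's barrier reads 43.8 kcal/mol at M06-2X/def2-TZVP and 42.3 kcal/mol at ωB97M-V/def2-TZVP, a move by -1.5 kcal/mol. For that change the class's median is -1.6 kcal/mol over 261 steps computed alike; eight of ten lie between -2.2 kcal/mol and -1.2 kcal/mol; this step lies inside that span. A next step of this class computed alike: its barrier at M06-2X/def2-TZVP plus the class's median, give or take 0.6 kcal/mol, is what to expect at ωB97M-V/def2-TZVP: it held in eight of ten or more of these steps. On this step itself 43.8 kcal/mol with the median added gives 42.2 kcal/mol, 0.1 kcal/mol from the 42.3 kcal/mol at ωB97M-V/def2-TZVP: within that allowance; taken as it is, the barrier at M06-2X/def2-TZVP misses that at ωB97M-V/def2-TZVP by 1.5 kcal/mol; this step is itself among the 261 steps counted.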